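The forecaster had what a chemist has at the hood before anything is weighed out: the two structures, the bonds that change, the level and the medium. It had no number from the calculation, no distance, no energy and no charge. Nothing in a drawing gives a height or a gap between atoms, so those had to be reasoned out.

The step as drawn is `CC[C:5]#[N+:9][CH2-:4].CNC(=O)[CH:6]=[CH2:3]>>CC[C:5]1=[N:9][CH2:4][CH2:3][C@H:6]1C(=O)NC`. The step drawn here, read from left to right, is a 1,3-dipolar cycloaddition of a nitrile ylide to an alkene. Partner A is `[CH2-:4][N+:9]#[C:5]CC`, which bears C4, C5 and N9, and partner B is `[CH2:3]=[CH:6]C(=O)NC`, which bears C3 and C6.

Read the drawing atom by atom. In partner A the chain runs from the ethyl group through C5 to N9 and on to C4. N9 carries the formal plus charge, and the methylene carbon C4 carries the formal minus charge. In partner B, C3 is the bare end of the double bond and C6 carries the amide group, whose nitrogen bears a methyl group. C5-C6 and C4-C3 are the two new bonds, C6-C3 drops to a single bond, and C5-N9 drops from a triple to a double bond. C4 stays attached to N9 in the product, and C3 and C6 stay attached to each other. The product holds a five-membered ring, with the ethyl group still on C5 and the amide group still on C6.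

The forecaster pictured the ylide as a reactive, electron-rich dipole feeding electrons into the empty orbital of the alkene. The forecaster reasoned that so reactive a dipole and so activated an alkene should meet over a small barrier. It reasoned that the amide carbonyl would pull density out of the alkene and gather the accepting orbital on C3. To the forecaster, C4 was the richest end of the dipole, probably a mistake, since in a simple nitrile ylide the more nucleophilic end is usually the nitrile carbon, here C5. On the forecaster's premise, C4-C3 should be partly formed at the saddle point. On the same premise, C5-C6 should stay long, because C5 would be the less nucleophilic end and C6 would carry the amide group. The forecaster expected both distances to remain clear of final bond lengths. For a ring closure that gives off energy, the transition state should be early.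

Now the path itself. Here the level is ωB97M-V/def2-TZVP//B3LYP-D3(BJ)/def2-SVP in the gas phase, energies are told in electronic energy and a barrier is measured from the separated molecules, save where something else is named. Over the whole step the calculation gives a reaction energy that comes to -78.3 kcal/mol between the separate, relaxed molecules of the two sides, in electronic energy at ωB97M-V/def2-TZVP//B3LYP-D3(BJ)/def2-SVP in the gas phase.

How high is the saddle point on the way there? One figure is a barrier of 5.0 kcal/mol above the complex of the two partners, in electronic energy at ωB97M-V/def2-TZVP//B3LYP-D3(BJ)/def2-SVP in the gas phase. The second figure is a barrier of 0.9 kcal/mol above the separated molecules, in electronic energy at ωB97M-V/def2-TZVP//B3LYP-D3(BJ)/def2-SVP in the gas phase. The blind forecast of 7.0 kcal/mol for the barrier in electronic energy above the separated molecules at ωB97M-V/def2-TZVP//B3LYP-D3(BJ)/def2-SVP in the gas phase came out 6.1 kcal/mol too high.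

What does each partner pay to reach that shape? The electronic distortion energy of partner B at B3LYP-D3(BJ)/def2-SVP in the gas phase, 4.0 kcal/mol, is smaller than that of partner A, 9.9 kcal/mol. Against that bill stands an electronic interaction energy of -16.1 kcal/mol between the two distorted partners at the transition state at B3LYP-D3(BJ)/def2-SVP in the gas phase.

Next comes the shape of the saddle point, bond by bond, as one would sketch it on the bench notebook page. On the amide side, the ring ends with a C5-C6 distance of 1.53 Å at the product end of the path, and the calculation has a C5-C6 distance of 2.47 Å at the transition state. The forecast of 2.60 Å for C5-C6 came out 0.13 Å too long, which counts as a hit. The methylene side ends with a C4-C3 distance of 1.55 Å at the product end of the path, and the optimised structure has a C4-C3 distance of 2.59 Å at the transition state. The forecast of 2.25 Å for C4-C3 came out 0.34 Å too short.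

Distances leave the electrons out of the account, so the last questions are what has moved between the partners and how much bonding is there. The charges are IAO charges and the bond orders are of Wiberg's kind, in the IAO basis, at B3LYP-D3(BJ)/def2-SVP. On charge, partner A has given up 0.17 e of charge at the transition state, and partner B has taken up 0.17 e of charge at the transition state. The two new bonds stand at a C5-C6 bond order of 0.16 at the transition state and a C4-C3 bond order of 0.22. The old framework shows a C6-C3 bond order of 1.70 and a C4-N9 bond order of 1.41. C5-C6 stands at 17% of its change in bond order, and C4-C3 stands at 22% of its change in bond order. The calculation scores the pair with a synchronicity of 0.85 at the transition state. On average the two forming bonds stand at 20% of their change in bond order at the transition state. The blind forecast that the transition state would be early holds: the saddle point is early.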